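The benzyl member is drawn as `c1ccc(C/[CH:5]=[S+:1]/[O-:2])cc1.FC(F)(F)[C:9]#[C:8]C(F)(F)F>>FC(F)(F)[C:9]1=[C:8](C(F)(F)F)[O:2][S:1][C@H:5]1Cc1ccccc1`, and the methyl member as `C/[CH:5]=[S+:1]/[O-:2].FC(F)(F)[C:9]#[C:8]C(F)(F)F>>C[C@@H:5]1[S:1][O:2][C:8](C(F)(F)F)=[C:9]1C(F)(F)F`.

One class holds both reactions shown: taken from left to right as drawn, either one is a 1,3-dipolar cycloaddition of a sulfine (a thiocarbonyl oxide) to an alkyne.

The single change between the two structures is one group: a benzyl group in the benzyl member, a methyl group in the methyl member. On the left-hand side of each reaction stand two separate molecules. One is the sulfine, in which C5 carries a hydrogen and the changed group and is double-bonded to S1; S1 bears a formal positive charge and is bonded to O2, which bears a formal negative charge. The other is the alkyne, with the triple bond C9-C8 and a trifluoromethyl group on each of these two carbons. The right-hand side of each reaction holds a single neutral molecule with a five-membered ring of S1, O2, C8, C9 and C5. Two bonds are new on that side: C5-C9 and O2-C8. No bond breaks as drawn. C5-S1 drops to a single bond, and C9-C8 drops to a double bond. The formal charges on S1 and O2 are gone. The changed group stands on C5 on both sides of each reaction, and C5 is an atom whose bonds change. In the benzyl member the group is bound to C5 through its methylene carbon, which bears the phenyl ring, one atom away from C5.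

Either member's reaction energy is a difference between the separate, relaxed molecules of the two sides: right-hand side less left-hand side; which member has the lower, that is the more negative, reaction energy is said only for differences above 1.0 kcal/mol; gas phase and electronic energy are common to the four reaction energies; the same structures, those optimised at B3LYP-D3(BJ)/def2-SVP, are used at both levels.

At B3LYP/def2-SVP the benzyl member shows a reaction energy of -64.6 kcal/mol, the methyl member one of -63.8 kcal/mol: a difference of 0.8 kcal/mol, too close to call.

At B3LYP-D3(BJ)/def2-SVP, -73.9 kcal/mol is computed as the reaction energy of the benzyl member, -71.8 kcal/mol as that of the methyl member, so that the benzyl member lies 2.1 kcal/mol lower.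

On paper, the methyl member's reaction forwards and the benzyl member's backwards add up to an exchange, whose energy is the methyl member's reaction energy less the benzyl member's.

Putting B3LYP-D3(BJ)/def2-SVP in place of B3LYP/def2-SVP shifts the benzyl member's reaction energy by -9.3 kcal/mol and the methyl member's by -8.0 kcal/mol; with its sign, the difference is +0.8 kcal/mol before and +2.1 kcal/mol after the change, 1.3 kcal/mol apart.

The count for this class covers 566 pairs built from 461 reactions: 0.7 kcal/mol is the median size of a difference's change, 8.4 kcal/mol that of a reaction energy's shift; in eight pairs out of ten the change is 1.3 kcal/mol or less; a lower member is named at B3LYP/def2-SVP in 429 pairs; at B3LYP-D3(BJ)/def2-SVP that member stays lower in 390, gives way in 1, and the call is too close in 38; this pair is one of the pairs counted for the class.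

Given a further pair from this class, take the difference at B3LYP-D3(BJ)/def2-SVP to be its value at B3LYP/def2-SVP: within 1.3 kcal/mol of that value eight times out of ten; the lower member stays the lower in 390 of 429 pairs that can be ranked; single reaction energies are shifted at least twice as much, 8.4 kcal/mol against 0.7 kcal/mol in the median; the 1.3 kcal/mol reflects how the differences scatter, not how accurate either level is.

Carried over unchanged, this pair's difference would be off by 1.3 kcal/mol, within the 1.3 kcal/mol allowed; no ranking can be given at B3LYP/def2-SVP; at B3LYP-D3(BJ)/def2-SVP the benzyl member is the lower.

How often such an estimate holds was counted on some computed cases of the class; for further cases it may hold less often.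

The def2-SVP basis is too small for the bonds of oxidised sulfur. B3LYP-D3(BJ)/def2-SVP puts the reaction energies too low: on the same geometries ωB97M-V/def2-TZVP gives -61.1 kcal/mol for the benzyl member and -59.5 kcal/mol for the methyl member.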